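`CC(=O)N(C)[C:9]1=[C:6](C(F)(F)F)[N:2](C)[C:5](=[O:7])[C:3]1=O>>CC(=O)N(C)[C:9](/[C:6](C(F)(F)F)=[N:2]/C)=[C:3]=O.[C-:5]#[O+:7]`

`CC(C)C[C:9]1=[C:6](C(F)(F)F)[N:2](C)[C:5](=[O:7])[C:3]1=O>>CC(C)C[C:9](/[C:6](C(F)(F)F)=[N:2]/C)=[C:3]=O.[C-:5]#[O+:7]`

Each of the two reactions drawn here, read from left to right, is a loss of carbon monoxide from a pyrrole-2,3-dione to an imidoylketene.

One change between the two structures: the group on C9. The acetyl(methyl)amino member carries an acetyl(methyl)amino group there, attached through its nitrogen; the isobutyl member carries an isobutyl group, attached through its methylene carbon. Everything else in the drawing is shared.

Start with the reactants. Each is a five-membered ring of one nitrogen and four carbons.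

Going round the ring: N2, C5, C3, C9, C6, back to N2. N2 bears a methyl group. C5 is a carbonyl carbon with O7, and C3 is a carbonyl carbon with its own oxygen, so the two carbonyl groups are neighbours. C9 and C6 share the ring's carbon-carbon double bond, and C6 bears the trifluoromethyl group.

Two bonds break, N2-C5 and C5-C3, and no new bond forms between atoms that were apart. C5 leaves the ring with O7, and that pair is the carbon monoxide on the product side. The open chain that remains gets redrawn: N2-C6 rises to a double bond, which gives the imine; C9-C6 drops to a single bond; C3-C9 rises to a double bond, which makes C3 the carbonyl carbon of the ketene. In the departing carbon monoxide, C5-O7 rises to a triple bond.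

Where the changed group sits: C9 is an end of neither breaking bond. It is bonded directly to C3, an end of C5-C3, and it keeps its group in the product, on the carbon between the ketene carbon C3 and the imine carbon C6.

Every barrier below is an electronic energy at B3LYP-D3(BJ)/def2-SVP; a barrier means, for both members, the height above the reactant at its lowest located minimum; gaps of 1.0 kcal/mol or less are left uncalled; both media are asked on one set of geometries, optimised in the gas phase.

The acetyl(methyl)amino member comes to a barrier of 49.8 kcal/mol in the gas phase, the isobutyl member to one of 51.2 kcal/mol; the acetyl(methyl)amino member's is the lower by 1.4 kcal/mol.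

In a conductor-like polarizable continuum model of acetonitrile, the acetyl(methyl)amino member has a barrier of 53.2 kcal/mol and the isobutyl member one of 55.0 kcal/mol: the two lie 1.8 kcal/mol apart, and the acetyl(methyl)amino member has the lower barrier.

Between the gas phase and the conductor-like model of acetonitrile the two barriers move by +3.4 kcal/mol (the acetyl(methyl)amino member) and +3.8 kcal/mol (the isobutyl member); taken as the isobutyl member's barrier less the acetyl(methyl)amino member's, the gap is +1.4 kcal/mol in the gas phase and +1.8 kcal/mol in the conductor-like model of acetonitrile, a move of 0.4 kcal/mol.

For the 202 pairs counted in this class, which 139 reactions make up, the same change of medium moves a barrier by 5.0 kcal/mol in the median and a pair's gap by 0.7 kcal/mol, sizes without sign; eight of ten gaps move by 1.6 kcal/mol or less; counted over the 139 pairs whose gap is called in the gas phase: the same order in the conductor-like model of acetonitrile in 125, the other order in none, too close to call in 14; this pair is one of those counted.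

As for a further pair of this class, carry the gap over from the gas phase to the conductor-like model of acetonitrile unchanged and allow 1.6 kcal/mol, which covers eight cases of ten; against a gap's 0.7 kcal/mol, a barrier's own median move is 5.0 kcal/mol: twice as much or more; what is counted is how the change of medium carries through a pair, not the error of the continuum model.

For this pair the gap's move is 0.4 kcal/mol: within the 1.6 kcal/mol of eight in ten; the acetyl(methyl)amino member has the lower barrier in the gas phase and in the conductor-like model of acetonitrile alike: the order holds.

How often such an estimate holds was counted on some computed cases of the class; for further cases it may hold less often.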